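The reaction as drawn is `[C@H]1([C@H](O)CCCC1)[N:3]1CCC(CC1)n1c2ccccc2nc1O.[CH2:2]([Br:4])C=C>>C=C[CH2:2][N@+:3]1([C@H]2CCCC[C@H]2O)CC[C@@H](n2c(O)nc3ccccc32)CC1.[Br-:4]`. N3 bears three carbons and no hydrogen: two methylene carbons of its ring and a cyclohexane carbon whose neighbouring ring carbon bears a hydroxyl group. C2 bears Br4, two hydrogens and a vinyl group. In the product N3-C2 is a new bond and C2-Br4 is lost, so N3 carries four carbons and a formal positive charge, and Br4 stands alone as bromide. What happens here is a displacement of halide from an alkyl halide by a tertiary amine.

How high is the barrier of this step? What becomes of that number when one kind of energy takes the place of another, and when the count begins from a different zero? Throughout, barriers start from the separated molecules, in gas-phase electronic energy, unless said otherwise. The source of the structures and energies is OrbMol v2, a neural network potential. At the saddle point between the two sides, the computation yields a barrier of 25.1 kcal/mol, in electronic energy, above the separate molecules. One starting conformer stands behind the barrier.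

The next kind of energy on hand is free energy, with its low modes treated after Grimme. That treatment weighs each vibration between an oscillator and a free rotor, and the softer the vibration, the closer it stands to the rotor. On the scale of free energy (low modes after Grimme, at 298 K and 1 atm), the barrier from the isolated molecules is 15.8 kcal/mol higher than in electronic energy. That count comes to a barrier of 40.9 kcal/mol, in free energy, above the separate molecules.

From where is the barrier counted? Two partners offer two zeros: the molecules apart, or the minimum in which they lie as a pair. From the complex of both partners the electronic barrier is 8.7 kcal/mol higher than from the separate molecules. The same saddle point carries a barrier of 33.8 kcal/mol, in electronic energy, above the complex of both partners. Beside it stands a barrier of 36.0 kcal/mol, in free energy, above the complex of the two partners. The potential approximates ωB97M-V/def2-TZVPD.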